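Take `C[c:3]1[n:2][n:7][cH:10][n:11][n:5]1.C1CC1[CH:1]=[CH2:4]>>C[C@:3]12[N:2]=[N:7][C@H:10]([N:11]=[N:5]1)[C@H:1](C1CC1)[CH2:4]2`: C3-C4 forms, C10-C1 forms, and no bond breaks as drawn. C3 carries the methyl group and C10 carries the hydrogen, while C1 carries the cyclopropyl group and C4 is the methylene end of the alkene. The rest of the work lies in bond orders. In the ring, C3-N5, C3-N2, N11-C10 and N7-C10 drop to single bonds, and N5-N11 and N2-N7 rise to double bonds. In the alkene, C4-C1 drops to a single bond. Every atom of the six-membered ring stays in the product, with C4 and C1 bridging C3 and C10.

As drawn, from left to right, this step is a Diels-Alder reaction of an azine with an alkene.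

When I read a barrier in a paper, I ask which level it came from. Here the saddle point and the minima on both sides were optimised at B3LYP-D3(BJ)/def2-SVP, and every other level is a single point on those geometries. Two questions are open. What does each of the other levels do to the barrier, and what barrier does each one give?

The level is B3LYP-D3(BJ)/def2-SVP in the gas phase and the energies are given in electronic energy, unless something else is named; a barrier is counted from the separated molecules.

I take one basis set after another and end with the remaining level. Going from B3LYP-D3(BJ)/def2-SVP to M06-2X/6-31G(d)//B3LYP-D3(BJ)/def2-SVP, in electronic energy in the gas phase, moves the barrier, counted from the separated molecules, by 0.4 kcal/mol, which counts as about the same. Next, going from B3LYP-D3(BJ)/def2-SVP to M06-2X/6-311+G(d,p)//B3LYP-D3(BJ)/def2-SVP, in electronic energy in the gas phase, moves the barrier, counted from the separated molecules, by 0.6 kcal/mol, which counts as about the same. Third in line, going from B3LYP-D3(BJ)/def2-SVP to M06-2X/def2-TZVP//B3LYP-D3(BJ)/def2-SVP, in electronic energy in the gas phase, raises the barrier, counted from the separated molecules, by 3.3 kcal/mol. Last of all, going from B3LYP-D3(BJ)/def2-SVP to ωB97X-D/def2-SVP//B3LYP-D3(BJ)/def2-SVP, in electronic energy in the gas phase, raises the barrier, counted from the separated molecules, by 2.7 kcal/mol.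

Now for the barriers themselves, which are the figures a reader carries away from a paper. The optimisation itself comes with a barrier of 9.1 kcal/mol in electronic energy above the separated molecules at B3LYP-D3(BJ)/def2-SVP in the gas phase. In the same order, the single points begin with a barrier of 8.7 kcal/mol in electronic energy above the separated molecules at M06-2X/6-31G(d)//B3LYP-D3(BJ)/def2-SVP in the gas phase. Next stands a barrier of 9.7 kcal/mol in electronic energy above the separated molecules at M06-2X/6-311+G(d,p)//B3LYP-D3(BJ)/def2-SVP in the gas phase. The third single point comes to a barrier of 12.4 kcal/mol in electronic energy above the separated molecules at M06-2X/def2-TZVP//B3LYP-D3(BJ)/def2-SVP in the gas phase. The remaining one has a barrier of 11.8 kcal/mol in electronic energy above the separated molecules at ωB97X-D/def2-SVP//B3LYP-D3(BJ)/def2-SVP in the gas phase.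

One more number matters to anyone making this bicycle: the energy between the two sides of the step. The optimisation comes with a reaction energy of -22.5 kcal/mol in electronic energy between the separate, relaxed molecules of the two sides at B3LYP-D3(BJ)/def2-SVP in the gas phase. The single points, taken in the same order, open with a reaction energy of -29.0 kcal/mol in electronic energy between the separate, relaxed molecules of the two sides at M06-2X/6-31G(d)//B3LYP-D3(BJ)/def2-SVP in the gas phase. Next stands a reaction energy of -26.7 kcal/mol in electronic energy between the separate, relaxed molecules of the two sides at M06-2X/6-311+G(d,p)//B3LYP-D3(BJ)/def2-SVP in the gas phase. The third calculation arrives at a reaction energy of -23.4 kcal/mol in electronic energy between the separate, relaxed molecules of the two sides at M06-2X/def2-TZVP//B3LYP-D3(BJ)/def2-SVP in the gas phase. The list closes with a reaction energy of -28.1 kcal/mol in electronic energy between the separate, relaxed molecules of the two sides at ωB97X-D/def2-SVP//B3LYP-D3(BJ)/def2-SVP in the gas phase.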